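`[O-:6][N+:1](c1cn(cn1)-c1nccc2nc([O-])ccc12)=O.C[CH2:2][Br:3]`

Exam question: what does "the barrier" of this step mean, and which numbers can stand for it?

The bonds at stake are O6-C2 and C2-Br3, in the reaction `[O-:6][N+:1](c1cn(cn1)-c1nccc2nc([O-])ccc12)=O.C[CH2:2][Br:3]>>c1cc([O-])nc2ccnc(c12)-n1cc([N+:1](=O)[O:6][CH2:2]C)nc1.[Br-:3]`. In the substrate, O6 is the oxygen with the formal negative charge, bonded to N1, the positive nitrogen of the nitro group on the five-membered ring. In the bromoethane, C2 is the methylene carbon that bears Br3. O6-C2 forms and C2-Br3 breaks, and in the products Br3 stands as bromide. The drawing shows a halide displacement at carbon by an anion.

How high does the saddle point between these two sides lie? In which kind of energy is that height given, and from which zero is it counted?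

Structures and energies come from a neural network potential named OrbMol v2. For the count, energies are gas-phase electronic energy, measured from the separate molecules, where nothing else is named. This step has a 33.1 kcal/mol barrier in electronic energy above the separated molecules. A single initial conformer underlies the barrier.

Next comes the kind of energy. The treatment of low modes after Grimme gives each vibration an entropy between that of a harmonic oscillator and that of a free rotor, the softer the vibration, the closer to the rotor, while zero-point energy and enthalpy stay harmonic. Free energy (low modes treated after Grimme, 298 K, 1 atm) in place of electronic energy lifts the barrier measured from the separated molecules by 12.1 kcal/mol. In that kind of energy this step has a 45.2 kcal/mol barrier in free energy above the isolated molecules.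

Now the zero moves, to the minimum that the two partners form on the reactant side. The step then has a 38.6 kcal/mol barrier in electronic energy above the complex of the two partners. From the partners' complex the electronic barrier is 5.5 kcal/mol higher than from the separate molecules. The same saddle point has a 39.6 kcal/mol barrier in free energy above the two partners' complex. The potential aims to copy ωB97M-V/def2-TZVPD.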